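Read the starting diene `[CH2:6]=[CH:8][CH2:2][C@H:7]([CH:5]=[CH2:3])c1ccoc1` as drawn. C7 is the crowded corner of the molecule only in the sense of what hangs on it: a furan ring attached through one of its carbons, a vinyl group made of C5 and C3, an allyl group that runs from C2 through C8 to the terminal C6, and one hydrogen. With labels it is `c1cc([C@H:7]([CH2:2][CH:8]=[CH2:6])[CH:5]=[CH2:3])co1`. Both chains end in a terminal methylene, C3 on the vinyl side and C6 on the allyl side. In the product `c1cc(/[CH:7]=[CH:5]\[CH2:3][CH2:6][CH:8]=[CH2:2])co1` the furan ring is attached to a cis double bond, and a chain of two methylene groups leads on to a new terminal vinyl group.

Comparing the two drawings gives the list of changes. C6-C3 forms. C2-C7 breaks. C7-C5 rises to a double bond and so does C8-C2. C5-C3 drops to a single bond and so does C6-C8. The reacting atoms form a ring of six at the transition state, and the calculation has it as a chair.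

What would one expect from the drawings alone? The forecaster reasoned that the furan ring on C7 could spread out partial radical character at the carbon whose bond is being lost. It expected C2-C7 to change before C6-C3 for that reason. The forecaster thought that the new double bond next to the furan ring would pull toward the product and should bring the barrier down against a plain hexadiene. The forecaster judged that the cis geometry would cost some of that back. The transition state was expected to be central. No intermediate was expected, and the path should run in one stage through one saddle point.

Now the computed path, from the reactant end. On conventions, what follows is electronic energy at B3LYP-D3(BJ)/def2-SVP in the gas phase wherever nothing else is named, with each barrier counted from the minimum at the reactant end of the path; in addition, the bond orders are of Wiberg's kind, in the IAO basis and the charges are IAO charges. The place to start looking is the pair of terminal carbons and the bond at C7: at 4% of the stretch of the path in which the bonds change the electronic energy at B3LYP-D3(BJ)/def2-SVP in the gas phase is 11.1 kcal/mol above the minimum at the reactant end of the path, with C6-C3 at 2.62 Å (bond order 0.05), C2-C7 at 1.62 Å (0.90).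

How high is the top? The climb comes out as a 29.7 kcal/mol barrier in electronic energy above the minimum at the reactant end of the path at B3LYP-D3(BJ)/def2-SVP in the gas phase. A single-point energy on the same geometry gives a 36.8 kcal/mol barrier in electronic energy above the minimum at the reactant end of the path at ωB97M-V/def2-TZVP//B3LYP-D3(BJ)/def2-SVP in the gas phase. On the height, the blind forecast of 31.0 kcal/mol for the barrier in electronic energy above the minimum at the reactant end of the path at B3LYP-D3(BJ)/def2-SVP in the gas phase came out 1.3 kcal/mol too high, which counts as a hit.

Where along the bond changes does that top lie? The transition state comes at 50% of the stretch of the path in which the bonds change. As to its position, the blind forecast that the transition state would be central holds: judged by how far the bond changes have come, the transition state is central.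

Next, the sequence of the two sigma bonds. C2-C7 reaches half of its change at 47% of the stretch of the path in which the bonds change. C6-C3 reaches half of its change at 56% of that stretch. The blind forecast that C2-C7 would change before C6-C3 along the path has the numbers leaning for it: they put C2-C7 ahead, though not by enough on every measure for a firm call.

For the shape of the profile: the forecast that the path would run in one stage holds: the path has a single stage.

What remains is the product end, where the same two distances are worth a second look: at 97% of the stretch of the path in which the bonds change the electronic energy at B3LYP-D3(BJ)/def2-SVP in the gas phase is 8.4 kcal/mol above the minimum at the reactant end of the path, with C6-C3 at 1.64 Å (bond order 0.92), C2-C7 at 2.57 Å (0.05).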